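Let us start at the board with the reaction as drawn, every reacting atom carrying its label: `C[N:9]=[N+:6]=[N-:2].CS(=O)(=O)[C:4]#[N:3]>>CS(=O)(=O)[c:4]1[n:9](C)[n:6][n:2][n:3]1`. On the left we have two molecules. In one of them a methyl group sits on N9, and N9 has a double bond to N6, which carries a formal positive charge. N6 is also joined to N2, a terminal atom with a formal negative charge and no group on it. In the other molecule, C4 is the carbon of the cyano group: it has a triple bond to N3 on one side and the sulfur of a methylsulfonyl group on the other. N3 is a terminal atom as well, again with no group on it.

Now we compare the two sides of the arrow. On the right, N9 is bonded to C4, and N2 is bonded to N3. So two bonds form, N9-C4 and N2-N3, and every heavy atom of both molecules stays in the one product. N9 keeps its methyl group and C4 keeps its sulfonyl group, so these two groups stand on neighbouring ring atoms. The ring we draw on the right has five members, four nitrogens and one carbon. Going round it we meet C4, N9, N6, N2 and N3.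

As drawn, from left to right, this step is a 1,3-dipolar cycloaddition of an organic azide to a nitrile. Along the path the bonds change in one stage.

From here on, the level is B3LYP-D3(BJ)/def2-SVP in the gas phase and the energies are given in electronic energy, unless something else is named; a barrier is counted from the complex of the two partners. By bond order is meant the Wiberg bond order in the IAO basis, by charge the IAO charge.

We now walk the path from the reactant end toward the product end, with N9, C4, N2 and N3 in view. Where does the transition state lie? The transition state lies at 38% of the stretch of the path in which the bonds change. At that place we look at the two new contacts, N9-C4 and N2-N3: at 38% of the stretch of the path in which the bonds change the electronic energy at B3LYP-D3(BJ)/def2-SVP in the gas phase is 14.8 kcal/mol above the complex of the two partners, with N9-C4 at 1.85 Å (bond order 0.44), N2-N3 at 2.35 Å (0.24). How far have the two forming bonds come there, counted in bond order? The two forming bonds have made 26% of their change in bond order at the transition state, on average: by that measure (under 40% early, over 60% late) it is early; where it lies on the way, in per cent of the stretch, is another measure.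

And how high is the climb? We write down a barrier in electronic energy above the complex of the two partners at B3LYP-D3(BJ)/def2-SVP in the gas phase that comes to 14.8 kcal/mol. Next to it on the board goes a barrier in electronic energy above the complex of the two partners at ωB97M-V/def2-TZVP//B3LYP-D3(BJ)/def2-SVP in the gas phase that comes to 19.1 kcal/mol.

Now we move on along the stretch and look again at N9-C4 and N2-N3: at 97% of the stretch of the path in which the bonds change the electronic energy at B3LYP-D3(BJ)/def2-SVP in the gas phase is 27.0 kcal/mol below the complex of the two partners, with N9-C4 at 1.37 Å (bond order 1.20), N2-N3 at 1.48 Å (1.15). At 97% of that stretch the path is not yet at its end: the energy there lies 8.1 kcal/mol above the minimum at the product end of the path. The calculation gives a reaction energy in electronic energy between the minima at the two ends of the path at B3LYP-D3(BJ)/def2-SVP in the gas phase that comes to -35.1 kcal/mol.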